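`CO[C:5]([O:3][C@H:1](Cl)[CH:7]=[CH2:2])=[CH2:9]>>CO[C:5](=[O:3])[CH2:9][CH2:2]/[CH:7]=[CH:1]\Cl`

`CO[C:5]([O:3][C@H:1](C(F)(F)F)[CH:7]=[CH2:2])=[CH2:9]>>CO[C:5](=[O:3])[CH2:9][CH2:2]/[CH:7]=[CH:1]\C(F)(F)F`

Each of the two reactions drawn here, read from left to right, is a Claisen-type [3,3]-sigmatropic rearrangement of an allyl vinyl or allyl aryl ether, sulfide or amine.

One swap separates the two drawings: the chloro member has a chlorine atom on C1, and the trifluoromethyl member has a trifluoromethyl group on that same carbon. Worth noting for later: the changed group sits directly on an atom that loses a bond. The rest of the skeleton is the same in both reactants. Each reactant is an ether with O3 linking C1 to C5. C1 holds one hydrogen, the changed group and C7, and C7 is double-bonded to the methylene end C2. C5 carries a methoxy group and a double bond to the second methylene end, C9. Read as a chain, that gives C9, C5, O3, C1, C7, C2. In both members, C9-C2 forms and O3-C1 breaks in the same step. C5-O3 rises to a double bond, and so does C1-C7, while C9-C5 and C7-C2 each drop to a single bond. Each product is a methyl ester: C5 holds the carbonyl oxygen O3 and the methoxy group, and the chain runs through C9 and C2 to a double bond between C7 and C1. The changed group stays on C1, drawn cis to that chain.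

Both members' barriers are counted from the reactant at its lowest located minimum; the kind of energy and the medium stay the same throughout: electronic energy, in the gas phase; a gap is called only where it is larger than 1.0 kcal/mol; both levels are asked on one set of geometries, optimised at B3LYP-D3(BJ)/def2-SVP.

The chloro member comes to a barrier of 30.5 kcal/mol at M06-2X/def2-TZVP, the trifluoromethyl member to one of 28.0 kcal/mol: the trifluoromethyl member has the lower one, by 2.5 kcal/mol.

At ωB97M-V/def2-TZVP, the chloro member has a barrier of 29.7 kcal/mol and the trifluoromethyl member one of 27.5 kcal/mol; between the two lies a gap of 2.2 kcal/mol, the trifluoromethyl member being the lower.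

From M06-2X/def2-TZVP to ωB97M-V/def2-TZVP the chloro member's barrier moves by -0.8 kcal/mol and the trifluoromethyl member's by -0.5 kcal/mol; taken as the trifluoromethyl member's barrier less the chloro member's, the gap is -2.5 kcal/mol at M06-2X/def2-TZVP and -2.2 kcal/mol at ωB97M-V/def2-TZVP, a move of 0.3 kcal/mol.

For the 1,459 pairs counted in this class, which 1,490 reactions make up, the same change of level moves a barrier by 1.2 kcal/mol in the median and a pair's gap by 0.2 kcal/mol, sizes without sign; eight of ten gaps move by 0.4 kcal/mol or less; 820 of the pairs have a gap that is called at M06-2X/def2-TZVP: at ωB97M-V/def2-TZVP the order is kept in 753 of these, turned round in none and too close to call in 67; this pair is one of those counted.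

For a further pair of this class, carry the gap over from M06-2X/def2-TZVP to ωB97M-V/def2-TZVP unchanged and allow 0.4 kcal/mol, which covers eight cases of ten; a single barrier is another matter: its median move, 1.2 kcal/mol, is at least twice the gap's, 0.2 kcal/mol; how true either level is lies outside these numbers.

For this pair the gap's move is 0.3 kcal/mol: within the 0.4 kcal/mol of eight in ten; the order of the two holds, with the trifluoromethyl member the lower at M06-2X/def2-TZVP as at ωB97M-V/def2-TZVP.

How often such an estimate holds was counted on some computed cases of the class; for further cases it may hold less often.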